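`FC(F)(F)/[CH:2]=[CH:8]/[CH:9]=[CH2:3].C1CC1[CH:6]=[O:5]>>FC(F)(F)[C@H:2]1[CH:8]=[CH:9][CH2:3][C@H:6](C2CC2)[O:5]1`

`[CH2:3]=[CH:9][CH:8]=[CH2:2].C1CC1[CH:6]=[O:5]>>C1CC1[C@H:6]1[CH2:3][CH:9]=[CH:8][CH2:2][O:5]1`

The pair shown is made of two reactions of a single class: from left to right as drawn, a hetero-Diels-Alder reaction of a diene with a heterodienophile each time.

The trifluoromethyl member and the hydrogen member start from the same aldehyde, with a cyclopropyl group on C6 and a double bond C6-O5. Beside it on the left-hand side of each stands a diene, four carbons in a chain: C2, C8, C9 and C3. On the right-hand side of each stands a single molecule, a ring of six atoms running O5, C2, C8, C9, C3, C6 and back to O5. The bond changes read the same for both members. The right-hand side has two bonds that the left-hand side lacks: C3-C6 forms and C2-O5 forms. C3-C9, C8-C2 and C6-O5 each drop to a single bond. C9-C8 rises to a double bond, the one double bond of the ring.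

The two members part at one position, C2. In the trifluoromethyl member C2 carries the trifluoromethyl group; in the hydrogen member it carries a hydrogen in that place, which makes C2 a methylene end. The changed group therefore sits directly on an atom whose bonds change: on the left-hand side on the end carbon of the diene, on the right-hand side on the ring carbon bonded to O5.

Either member's reaction energy is a difference between the separate, relaxed molecules of the two sides: right-hand side less left-hand side; reactants and products keep their gas-phase structures, and the solvent model is applied to these in a single-point calculation; the four reaction energies are electronic energies, computed at B3LYP-D3(BJ)/def2-SVP; a difference of 1.0 kcal/mol or less is too close to call; above that, the lower reaction energy is the more negative or less positive one.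

In the gas phase the reaction energy of the trifluoromethyl member is -24.1 kcal/mol and that of the hydrogen member -22.6 kcal/mol: a difference of 1.5 kcal/mol, and the trifluoromethyl member lies lower.

In a conductor-like polarizable continuum model of toluene, -22.7 kcal/mol is computed as the reaction energy of the trifluoromethyl member, -21.5 kcal/mol as that of the hydrogen member; the two differ by 1.2 kcal/mol, with the trifluoromethyl member the lower.

On paper, the hydrogen member's reaction forwards and the trifluoromethyl member's backwards add up to an exchange, whose energy is the hydrogen member's reaction energy less the trifluoromethyl member's.

The step from the gas phase to the conductor-like model of toluene changes the reaction energy of the trifluoromethyl member by +1.4 kcal/mol and that of the hydrogen member by +1.1 kcal/mol; with its sign, the difference is +1.5 kcal/mol before and +1.2 kcal/mol after the change, 0.3 kcal/mol apart.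

For 479 pairs from 470 reactions of the class, by size, reaction energies shift by 1.1 kcal/mol in the median and differences change by 0.3 kcal/mol; eight in ten differences change by no more than 0.7 kcal/mol; ranking is possible in the gas phase for 337 pairs: in the conductor-like model of toluene the ranking comes out the same in 324, opposite in none, too close to call in 13; this pair is part of that count.

For a pair of the class that was not counted, no correction is applied: the difference in the gas phase is taken over in the conductor-like model of toluene, and eight times out of ten that misses by 0.7 kcal/mol or less; the lower member stays the lower in 324 of 337 pairs that can be ranked; the 0.3 kcal/mol of a difference compares with 1.1 kcal/mol for a reaction energy on its own: at least double; the counts compare one setting with the other and give no verdict on the continuum model.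

In this pair the difference changes by 0.3 kcal/mol, within the rule's 0.7 kcal/mol; and the trifluoromethyl member keeps the lower reaction energy from the gas phase to the conductor-like model of toluene.

How often such an estimate holds was counted on some computed cases of the class; for further cases it may hold less often.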